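Notes to self on what "the barrier" means for this cycloaddition. Start with the drawings. The dipole `CC[C:7]#[N+:4][O-:9]` is linear as drawn, with an ethyl group on C7, a formal plus on N4 and a formal minus on O9. Its partner `O=C/[CH:8]=[CH:2]/Cl` is an alkene with an aldehyde group on C8 and a chlorine on C2. In the product `CC[C:7]1=[N:4][O:9][C@H:2](Cl)[C@H:8]1C=O` the new bonds are C7-C8 and O9-C2, so a five-membered ring closes. The triple bond C7-N4 is drawn double in the product, and C8-C2 drops to a single bond. At the saddle point the reacting atoms form a ring of five atoms, and the aldehyde's carbonyl group is s-trans to the reacting C8-C2 double bond.

Now the view from the structures alone. The forecaster reasoned that additions of such a dipole to an alkene carrying an aldehyde group are intrinsically easy. It reasoned that counting in bare electronic energy leaves out any entropic penalty. The two substituted alkene ends and the chlorine were expected to push the barrier up somewhat, while the aldehyde group was expected to pull it down. For the reaction energy, the forecaster argued that trading pi bonds for two strong sigma bonds should release a lot of energy. It thought the cost of closing the ring would be small.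

Convention before any number: barriers are counted from the separated molecules; unless something else is named they are given in electronic energy, in the gas phase, at ωB97M-V/def2-TZVP//B3LYP-D3(BJ)/def2-SVP. In that convention the saddle point has a barrier in electronic energy above the separated molecules at ωB97M-V/def2-TZVP//B3LYP-D3(BJ)/def2-SVP in the gas phase that comes to 10.3 kcal/mol. The blind forecast of 11.5 kcal/mol for the barrier in electronic energy above the separated molecules at ωB97M-V/def2-TZVP//B3LYP-D3(BJ)/def2-SVP in the gas phase came out 1.2 kcal/mol too high, which counts as a hit. Across the whole step the calculation finds a reaction energy in electronic energy between the separate, relaxed molecules of the two sides at ωB97M-V/def2-TZVP//B3LYP-D3(BJ)/def2-SVP in the gas phase that comes to -46.9 kcal/mol. On that quantity, the blind forecast of -44.0 kcal/mol for the reaction energy in electronic energy between the separate, relaxed molecules of the two sides at ωB97M-V/def2-TZVP//B3LYP-D3(BJ)/def2-SVP in the gas phase came out 2.9 kcal/mol too high.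

Next, the same saddle point in other kinds of energy. Zero-point energy is the vibrational energy that a molecule keeps even in its lowest vibrational state. Adding it gives a barrier in electronic energy with zero-point energy above the separated molecules at ωB97M-V/def2-TZVP//B3LYP-D3(BJ)/def2-SVP in the gas phase that comes to 11.3 kcal/mol. For the thermal step, going from electronic energy to enthalpy at B3LYP-D3(BJ)/def2-SVP in the gas phase moves the barrier, counted from the separated molecules, by 0.3 kcal/mol, which counts as about the same. The step to free energy is the one to remember: going from electronic energy to free energy (harmonic, 1 atm) at B3LYP-D3(BJ)/def2-SVP in the gas phase raises the barrier, counted from the separated molecules, by 13.5 kcal/mol. That leaves a barrier in free energy (harmonic, 1 atm) above the separated molecules at ωB97M-V/def2-TZVP//B3LYP-D3(BJ)/def2-SVP in the gas phase that comes to 23.9 kcal/mol. Treating the low modes differently yields a barrier in free energy (low modes after Grimme, 1 atm) above the separated molecules at ωB97M-V/def2-TZVP//B3LYP-D3(BJ)/def2-SVP in the gas phase that comes to 24.5 kcal/mol. Changing the standard state with harmonic modes yields a barrier in free energy (harmonic, 1 M) above the separated molecules at ωB97M-V/def2-TZVP//B3LYP-D3(BJ)/def2-SVP in the gas phase that comes to 22.0 kcal/mol. With both changes made, the optimised structures give a barrier in free energy (low modes after Grimme, 1 M) above the separated molecules at ωB97M-V/def2-TZVP//B3LYP-D3(BJ)/def2-SVP in the gas phase that comes to 22.6 kcal/mol.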